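The difluoromethyl member: `FC(F)[C:9]#[N+:2][S-:4].CCO[CH:6]=[C:7](C)C>>CCO[C@@H:6]1[S:4][N:2]=[C:9](C(F)F)[C:7]1(C)C`

The methyl member: `C[C:9]#[N+:2][S-:4].CCO[CH:6]=[C:7](C)C>>CCO[C@@H:6]1[S:4][N:2]=[C:9](C)[C:7]1(C)C`

The two reactions shown share their class: either one, taken from left to right as drawn, is a 1,3-dipolar cycloaddition of a nitrile sulfide to an alkene.

Both reactions have the same alkene on the left-hand side: C6 carries an ethoxy group and one hydrogen, C7 carries two methyl groups, and a double bond joins C6 to C7. Its separate partner in each case holds an open chain of three atoms, C9, N2 and S4, with a triple bond between C9 and N2, a formal positive charge on N2 and a formal negative charge on S4. The right-hand side of each reaction is one neutral molecule, in which S4, N2, C9, C7 and C6 make up a five-membered ring. Two bonds form, C9-C7 and S4-C6, and these close the ring. The C7-C6 bond drops to a single bond, the C9-N2 bond drops to a double bond, and both formal charges are gone. No bond between two atoms is lost outright. The one group that is changed is a difluoromethyl group in the difluoromethyl member and a methyl group in the methyl member. On each side it sits on C9, an atom whose bonds change: on the left-hand side beside the triple bond, on the right-hand side beside the double bond to N2 and the new bond to C7. None of the bonds within the group changes.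

Neither the kind of energy nor the medium changes: each number is an electronic reaction energy in the gas phase; two reaction energies within 1.0 kcal/mol of each other are too close to call; otherwise the more negative one is named as the lower; a reaction energy is, for both members, the difference between the separate, relaxed molecules of the two sides, left-hand side subtracted from right-hand side; reactants and products keep the structures optimised at B3LYP-D3(BJ)/def2-SVP, at whichever level their energy is computed.

Taken at M06-2X/def2-TZVP, the reaction energy is -53.7 kcal/mol in the difluoromethyl member's case and -43.8 kcal/mol in the methyl member's, so that the difluoromethyl member lies 9.9 kcal/mol lower.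

The reaction energies at ωB97M-V/def2-TZVP are -59.6 kcal/mol (the difluoromethyl member) and -50.2 kcal/mol (the methyl member); the difluoromethyl member's reaction energy is the lower of the two, by 9.4 kcal/mol.

Subtracting the difluoromethyl member's reaction energy from the methyl member's gives the energy of a formal exchange: the methyl member's reaction forwards, the difluoromethyl member's backwards.

Between M06-2X/def2-TZVP and ωB97M-V/def2-TZVP the shifts in reaction energy are -5.9 kcal/mol for the difluoromethyl member, -6.4 kcal/mol for the methyl member: the difference goes from +9.9 kcal/mol to +9.4 kcal/mol, a change of 0.5 kcal/mol.

In this class, where 1,143 pairs of 638 reactions are counted, by size, reaction energies shift by 6.0 kcal/mol in the median and differences change by 0.4 kcal/mol; eight in ten differences change by no more than 0.8 kcal/mol; a lower member can be named at M06-2X/def2-TZVP in 896 pairs: at ωB97M-V/def2-TZVP the same member is lower in 829, the other in none, and the call is too close in 67; the pairs counted for the class include this pair.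

On a further pair from this class, take the difference as it stands at M06-2X/def2-TZVP and use that value at ωB97M-V/def2-TZVP: eight pairs out of ten stay within 0.8 kcal/mol; the lower member stays the lower in 829 of 896 pairs that can be ranked; a difference changes by 0.4 kcal/mol in the median, a reaction energy on its own shifts by 6.0 kcal/mol: at least twice as much; the 0.8 kcal/mol reflects how the differences scatter, not how accurate either level is.

The rule, applied to this pair, misses by 0.5 kcal/mol, within the 0.8 kcal/mol allowed; the difluoromethyl member stays the lower member, at M06-2X/def2-TZVP and at ωB97M-V/def2-TZVP.

How often such an estimate holds was counted on some computed cases of the class; for further cases it may hold less often.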